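Both reactions start from one and the same diazo ketone, `CC(=O)[CH:4]=[N+:6]=[N-:8]`, and in both its carbon C4 and its terminal nitrogen N8 add across a cyano group whose carbon carries an amine nitrogen with a methyl group on it. The isopropyl member is drawn in full as `CC(=O)[CH:4]=[N+:6]=[N-:8].CC(C)N(C)[C:1]#[N:5]>>CC(=O)[C@@H:4]1[N:6]=[N:8][N:5]=[C:1]1N(C)C(C)C`. Two bonds form in this step, C4-C1 and N8-N5. The product ring as drawn holds five atoms: C4, N6, N8, N5 and C1. C4-N6 drops to a single bond, and C1-N5, a triple bond in the partner, is a double bond in the product.

The one change is the second substituent on the amine nitrogen: isopropyl in `CC(C)N(C)[C:1]#[N:5]`, phenyl in `CN([C:1]#[N:5])c1ccccc1`. The amine nitrogen is bonded to C1, an atom that gains a bond. The varied group is attached to that nitrogen, two bonds away from C1, and it is part of neither new bond. What does this exchange do to the barrier? What happens at each of the new bonds in the transition state, and where does each reaction end?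

The level is ωB97M-V/def2-TZVP//B3LYP-D3(BJ)/def2-SVP in the gas phase, the energies are given in electronic energy and a barrier is counted from the separated molecules, unless something else is named. For the barrier itself, going from the isopropyl member to the phenyl member raises the barrier in electronic energy above the separated molecules at ωB97M-V/def2-TZVP//B3LYP-D3(BJ)/def2-SVP in the gas phase by 1.9 kcal/mol, from 24.3 kcal/mol to 26.2 kcal/mol.

Now to the two saddle points. C1 bears the amine nitrogen, and C4-C1 is the new bond at that carbon. How long is it in each member? C4-C1 at the transition state of the phenyl member, 2.02 Å, is shorter than that bond at the transition state of the isopropyl member, 2.07 Å. The other new bond, N8-N5, joins the terminal diazo nitrogen to N5 at the opposite end of the cyano group. What is its length at the two saddle points? N8-N5 at the transition state of the phenyl member, 2.16 Å, is longer than that bond at the transition state of the isopropyl member, 2.12 Å.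

Distances give one view of the two structures, and bond orders give another. The bond orders are of Wiberg's kind, in the IAO basis, at B3LYP-D3(BJ)/def2-SVP. On that measure, the two members are about the same in the mean share of their change in bond order that the two forming bonds have made and the synchronicity, all at the transition state. As for the position on the path, the transition state is early in both members.

Where do the two reactions end? Each closes the ring drawn above, and the reaction energy in electronic energy between the separate, relaxed molecules of the two sides at ωB97M-V/def2-TZVP//B3LYP-D3(BJ)/def2-SVP in the gas phase for the phenyl member, -17.4 kcal/mol, is higher than that for the isopropyl member, -19.0 kcal/mol.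

Finally the comparison of barriers can be read at the geometry's own level, where the barrier in electronic energy above the separated molecules at B3LYP-D3(BJ)/def2-SVP in the gas phase for the phenyl member, 22.3 kcal/mol, is higher than that for the isopropyl member, 20.0 kcal/mol.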